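Question: the reactant `N/[CH:8]=[C:2](\N)C[C:3](=[O:7])[OH:1]` can close a small ring in two ways; which bonds change in each channel, how far has each come at the saddle point, and how high is each barrier?

Read the structure as drawn. C8 and C2 are joined by a double bond; C8 bears an amino group and a hydrogen, and C2 bears a second amino group and a methylene group. That methylene group links C2 to C3, the carbon of the carboxylic acid group. C3 holds two oxygen atoms: the carbonyl oxygen O7 and the hydroxyl oxygen O1.

Both channels form C3-C2, which closes a three-membered carbon ring made of C2, the methylene carbon and C3. The fork lies in the oxygen that goes to C8. Channel 1 is `N/[CH:8]=[C:2](\N)C[C:3](O)=[O:7]>>N[CH:8]1[O:7][C:3]2(O)C[C:2]21N`. Here C8-O7 forms, C3-O7 drops to a single bond and C2-C8 drops to a single bond; the hydroxyl group remains on C3, and the product `NC1OC2(O)CC12N` has a four-membered ring with one oxygen fused to the three-membered ring. Channel 2 is `N/[CH:8]=[C:2](\N)C[C:3](=O)[OH:1]>>N[C@@H:8]([OH:1])[C@@:2]1(N)C[C:3]1=O`. Here C8-O1 forms, C3-O1 breaks and C2-C8 drops to a single bond; the hydroxyl group stands on C8 in the product `N[C@@H:8]([OH:1])[C@@:2]1(N)C[C:3]1=O`, and C3 keeps its carbonyl oxygen as part of a cyclopropanone. In each channel the reacting atoms form a ring of four atoms at the transition state.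

The open questions are these. How far has each new bond come at each saddle point? Does the shared bond C3-C2 differ between the two? Which barrier is lower, and by how much?

A word on the measures: by bond order is meant the Wiberg bond order in the IAO basis, by charge the IAO charge, at B3LYP-D3(BJ)/def2-SVP on the data set's geometries.

In channel 1, C3-C2 stands at 83% of its change in bond order at the transition state of channel 1, and C8-O7 stands at 36% of its change in bond order. On the two new bonds, C3-C2 is further along than C8-O7 at the transition state of channel 1. The charges there show C3 with a charge of 0.46 e at the transition state of channel 1 and O7 with a charge of -0.66 e.

In channel 2, C3-C2 stands at 81% of its change in bond order at the transition state of channel 2, and C8-O1 stands at 45% of its change in bond order. For the bond that breaks, C3-O1 stands at 59% of its change in bond order. Set against the carbon-carbon bond, at the transition state of channel 2, C8-O1 is less advanced than C3-C2, and at the transition state of channel 2, C3-O1 is less advanced than C3-C2. The charges there show C3 with a charge of 0.42 e at the transition state of channel 2 and O1 with a charge of -0.60 e.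

Now the energies, with the convention stated once: energies are given in electronic energy at B3LYP-D3/TZVP in the gas phase, unless something else is named, and a barrier is counted from the reactant as the data set optimised it on its own. The energies are the RGD1 data set's own, at B3LYP-D3/TZVP; the set assigned each saddle point to its reaction with a trained classifier and reports no path followed from any of them at a DFT level; bond orders and charges are ours, at B3LYP-D3(BJ)/def2-SVP on the data set's geometries.

For the two barriers the calculation finds that from channel 1 to channel 2 the barrier in electronic energy at B3LYP-D3/TZVP in the gas phase (above the reactant as the data set optimised it on its own) goes up by 7.8 kcal/mol, from 64.8 kcal/mol to 72.6 kcal/mol. The verdict: channel 1 has the lower barrier of the two channels told here.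

What of the product sides? In the computed energies, the reaction energy in electronic energy at B3LYP-D3/TZVP in the gas phase (between the molecules of the two sides, each as the data set optimised it on its own) on channel 1, 55.4 kcal/mol, is higher than that on channel 2, 46.8 kcal/mol.

What sets the two saddle points apart? For the shared bond, the share of its change in bond order that C3-C2 has made at the transition state of channel 1, 83%, and that at the transition state of channel 2, 81%, are about the same. As to position, the transition state of channel 1 is central, and the transition state of channel 2 is late.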